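Notes to self, drawn structures first: `C[N:9]([CH2:2]O)[CH2:7][NH2:1]>>O[CH2:2][NH2:1].C[N:9]=[CH2:7]`. C2 is a methylene carbon that carries the hydroxyl group and sits on N9. N9 is a tertiary nitrogen: it bears the methyl group, C2 and C7. C7 is a second methylene carbon, and its other neighbour is N1, a primary amino nitrogen. So C7 sits between two nitrogens, and C2 sits between N9 and the hydroxyl oxygen.

Now the bond changes. C2-N1 forms, C2-N9 breaks, C7-N1 breaks, and C7-N9 rises to a double bond. C2 thus moves from N9 to N1, and the methyl group stays on N9 in the second product. The reacting atoms N1, C2, N9 and C7 form a ring of four atoms at the transition state.

The forecaster judged a concerted shift through that ring to be electronically unfavourable, and it reasoned from this to a barrier estimate. The forecaster reasoned that the lone pair on the hydroxyl oxygen would push into C2-N9 and loosen that bond first. N1 should then attack C2 with its own lone pair. The forecaster expected C7-N1 to break once N1 was committed to C2, with the forming imine pulling on it. The forecaster concluded that the path would run in two recognizable stages through a single transition state. Bond breaking and forming should both be partway along at the saddle point, so the forecaster judged the transition state to sit in the middle of the path.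

Over to the computed path. Unless something else is named, an energy here is an electronic energy at B3LYP-D3(BJ)/def2-SVP in the gas phase, and a barrier is counted from the minimum at the reactant end of the path. Bond orders are Wiberg bond orders in the IAO basis and charges are IAO charges.

Where on the way does the transition state lie? The transition state lies at 43% of the stretch of the path in which the bonds change. The blind forecast that the transition state would be central does not hold: the three forming and breaking bonds have made 35% of their change in bond order at the transition state, on average: by that measure (under 40% early, over 60% late) it is early; where it lies on the way, in per cent of the stretch, is another measure.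

How high is that saddle point? The calculation finds a barrier of 93.7 kcal/mol in electronic energy above the minimum at the reactant end of the path at ωB97M-V/def2-TZVP//B3LYP-D3(BJ)/def2-SVP in the gas phase. The path itself has a barrier of 88.9 kcal/mol in electronic energy above the minimum at the reactant end of the path at B3LYP-D3(BJ)/def2-SVP in the gas phase. The blind forecast of 37.0 kcal/mol for the barrier in electronic energy above the minimum at the reactant end of the path at B3LYP-D3(BJ)/def2-SVP in the gas phase was 51.9 kcal/mol too low.

Do the bonds change together or one after the other? The blind forecast that C2-N9 would change before C7-N1 along the path holds: along the path C7-N1 lags behind C2-N9. Along the path C2-N1 changes before C7-N1. The blind forecast that the path would run in two stages does not hold: the path runs in one stage.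

Now the two bonds at C2: at 51% of the stretch of the path in which the bonds change the electronic energy at B3LYP-D3(BJ)/def2-SVP in the gas phase is 85.9 kcal/mol above the minimum at the reactant end of the path, with C2-N1 at 1.94 Å (bond order 0.58), C2-N9 at 2.42 Å (0.18), C7-N1 at 1.49 Å (0.91). Then C7-N1: at 99% of that stretch the energy is 33.0 kcal/mol, with C2-N1 at 1.44 Å (bond order 1.02), C2-N9 at 2.96 Å (0.00), C7-N1 at 2.21 Å (0.14).

The point at 99% of that stretch is not the path's end: its energy stands 15.9 kcal/mol above the minimum at the product end of the path. The calculation gives a 17.1 kcal/mol reaction energy in electronic energy between the minima at the two ends of the path at B3LYP-D3(BJ)/def2-SVP in the gas phase.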